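I look at the step as drawn: `C1COC([C:5]#[N+:8][S-:3])O1.FC(F)(F)[C:6]#[CH:2]>>FC(F)(F)[c:6]1[s:3][n:8][c:5](C2OCCO2)[cH:2]1`. The forecaster thought that C5 and S3 should close onto the triple bond of the alkyne in a single event. As drawn, from left to right, this step is a 1,3-dipolar cycloaddition of a nitrile sulfide to an alkyne. Partner A is `[S-:3][N+:8]#[C:5]C1OCCO1`, which bears S3, C5 and N8, and partner B is `[CH:2]#[C:6]C(F)(F)F`, which bears C2 and C6.

I read the drawing before anything else. In partner A, S3 is bonded to N8, and N8 is bonded to C5. The saturated ring on partner A has five atoms, two of them oxygen. That ring hangs on C5. In partner B, C2 bears the hydrogen and C6 bears the trifluoromethyl group. The new ring of the product holds S3, N8, C5, C2 and C6. So C5-C2 forms, S3-C6 forms, and no bond breaks.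

Back to the forecaster. It reasoned that partner A should feed electrons from its high occupied orbital into the empty orbital of partner B. It reasoned that the trifluoromethyl group should polarize the triple bond and put the larger empty-orbital coefficient on C2. The forecaster expected C5-C2 to be the more developed bond at the transition state. It expected S3-C6 to lag, since a sulfur-carbon bond would be intrinsically longer. The forecaster judged that the shortening of C5-C2 should make the transition state central. The forecaster reasoned that the activating trifluoromethyl group should hold the barrier down.

I turn to the calculation now, and I start at the saddle point. The optimised structure has a single imaginary frequency of 326i cm-1. The path runs in one stage.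

I take the carbon-carbon contact. The saddle point has a C5-C2 distance of 2.30 Å at the transition state. The forecast of 2.18 Å for C5-C2 came out 0.12 Å too short, which counts as a hit. Then comes a C5-C2 distance of 1.43 Å at the product end of the path.

Now the sulfur contact. Here I read an S3-C6 distance of 2.80 Å at the transition state. The forecast of 2.55 Å for S3-C6 came out 0.25 Å too short. Then comes an S3-C6 distance of 1.73 Å at the product end of the path.

Lengths alone leave me short of a measure of bonding, so I fix one. By bond order is meant the Wiberg bond order in the IAO basis, by charge the IAO charge, at B3LYP-D3(BJ)/def2-SVP. The forming bonds show a bond order of 0.22 for C5-C2 at the transition state and a bond order of 0.19 for S3-C6. The bond order of C5-C2 at the transition state, 0.22, and that of S3-C6, 0.19, are about the same. The triple bonds of the drawing stand at a bond order of 2.22 for C5-N8 at the transition state and a bond order of 2.64 for C2-C6.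

How far along is each new bond? C5-C2 stands at 17% of its change in bond order. S3-C6 stands at 16% of its change in bond order. At the transition state, C5-C2 and S3-C6 are about equally far along. The two forming bonds have made 17% of their change in bond order on average at the transition state.

That brings me to the look of the saddle point. The blind forecast that the transition state would be central does not hold: this is an early transition state.

Next I look at the frontier levels. For partner A I note the HOMO of partner A at -6.0 eV at B3LYP-D3(BJ)/def2-SVP and the LUMO of partner A at -0.7 eV at B3LYP-D3(BJ)/def2-SVP. Beside them stand the HOMO of partner B at -8.9 eV at B3LYP-D3(BJ)/def2-SVP and the LUMO of partner B at -0.3 eV at B3LYP-D3(BJ)/def2-SVP. Across the two partners, the gap from the HOMO of partner B to the LUMO of partner A at B3LYP-D3(BJ)/def2-SVP, 8.2 eV, is larger than the gap from the HOMO of partner A to the LUMO of partner B at B3LYP-D3(BJ)/def2-SVP, 5.7 eV.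

Does charge move between them? Partner A has given up 0.10 e of charge at the transition state. Partner B has taken up 0.10 e of charge at the transition state.

Energies now. Energies are given in electronic energy at ωB97X-D/def2-TZVP//B3LYP-D3(BJ)/def2-SVP in the gas phase, unless something else is named, and a barrier is counted from the complex of the two partners.

What does it cost each partner to take its shape at the saddle point? The electronic distortion energy of partner B at B3LYP-D3(BJ)/def2-SVP in the gas phase, 5.5 kcal/mol, is smaller than that of partner A, 10.1 kcal/mol. Opposite these costs stands an electronic interaction energy of -15.0 kcal/mol between the two distorted partners at the transition state at B3LYP-D3(BJ)/def2-SVP in the gas phase.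

For the step as a whole, the calculation has a -88.9 kcal/mol reaction energy in electronic energy between the minima at the two ends of the path at ωB97X-D/def2-TZVP//B3LYP-D3(BJ)/def2-SVP in the gas phase.

One height remains, and I have kept it for the end. The climb comes out as a barrier in electronic energy above the complex of the two partners at ωB97X-D/def2-TZVP//B3LYP-D3(BJ)/def2-SVP in the gas phase that comes to 11.6 kcal/mol. The blind forecast of 12.0 kcal/mol for the barrier in electronic energy above the complex of the two partners at ωB97X-D/def2-TZVP//B3LYP-D3(BJ)/def2-SVP in the gas phase came out 0.4 kcal/mol too high, which counts as a hit.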